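The groups at the reacting atoms can be read straight off the step as drawn, `[N-:2]=[N+:3]=[O:5].COC(=O)C[C:9]#[C:8]C>>COC(=O)C[c:9]1[o:5][n:3][n:2][c:8]1C`. The step drawn here, read from left to right, is a 1,3-dipolar cycloaddition of nitrous oxide to an alkyne. The alkyne `C[C:8]#[C:9]CC(=O)OC` has a substituent at each end: C8 carries a methyl group, and C9 carries a methylene group, which is joined to the carbonyl carbon of a methyl ester. Neither alkyne carbon bears a hydrogen. The nitrous oxide `[N-:2]=[N+:3]=[O:5]` is a chain of three atoms, with a formal negative charge on the end nitrogen N2 and a formal positive charge on the middle nitrogen N3; O5 stands at the other end, drawn with a double bond to N3. Two bonds form. O5-C9 forms between the oxygen end and the carbon with the methylene group, and N2-C8 forms between the nitrogen end and the carbon with the methyl group. O5-N3 drops to a single bond. C9-C8, a triple bond in the alkyne, ends up as a bond of the new ring. The formal charges are gone in the product `COC(=O)Cc1onnc1C`, a five-membered ring made of the three atoms of the chain and the two alkyne carbons. A solvent model enters by single points alone, on the geometries optimised in the gas phase; a barrier is counted from the separated molecules; barriers are told in electronic energy, at B3LYP-D3(BJ)/def2-SVP. This step's barrier is 23.2 kcal/mol in the gas phase and 25.7 kcal/mol in a conductor-like polarizable continuum model of acetonitrile; the shift with the change of medium is +2.5 kcal/mol. In the class as counted, 99 steps, eight of ten shifts lie from +1.3 kcal/mol to +2.3 kcal/mol, around a median of +1.7 kcal/mol; this step, itself counted, lies above that span. Where a further step of this class comes in, to get the barrier in the conductor-like model of acetonitrile, add 1.7 kcal/mol to the one in the gas phase, plus or minus 0.6 kcal/mol, the span's greatest distance from the median; no error of a continuum model is in that margin, only the spread of the shift. Carried out on this step, the rule gives 23.2 kcal/mol plus 1.7 kcal/mol, that is 24.9 kcal/mol, and the calculation in the conductor-like model of acetonitrile has 25.7 kcal/mol; the two lie 0.8 kcal/mol apart, outside the margin; had nothing been added, 2.5 kcal/mol would lie between the two.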